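`C/[N:9]=[N+:7](\C)[N-:6]C(=O)C(F)(F)F.C[C:1]#[CH:4]>>C[N:9]1[N:7](C)[N:6](C(=O)C(F)(F)F)[CH:4]=[C:1]1C`

`CC(=O)[N-:6]/[N+:7](C)=[N:9]/C.C[C:1]#[CH:4]>>CC(=O)[N:6]1[N:7](C)[N:9](C)[C:1](C)=[CH:4]1`

The two reactions shown share their class: either one, taken from left to right as drawn, is a 1,3-dipolar cycloaddition of an azimine to an alkyne.

Both reactions share the same alkyne, propyne, with its methyl group on C1 and its hydrogen on C4. Both also share the same three-nitrogen chain, N9, N7 and N6, with one methyl group on N9 and another on N7. On the left-hand side of the trifluoroacetyl member and of the acetyl member stand two separate molecules, the azimine and the alkyne. On the right-hand side of each stands one molecule with a ring of five atoms: N9, N7, N6, C4 and C1. Two bonds form, N9-C1 and N6-C4. No link between two atoms is gone, but N9-N7 drops to a single bond, and C1-C4, a triple bond on the left, is a double bond on the right. The formal plus charge on N7 and the formal minus charge on N6 are gone as well. The one group that is changed stands on N6: trifluoroacetyl in the trifluoroacetyl member, acetyl in the acetyl member. On both sides its carbonyl carbon is bonded directly to N6. The three fluorines of the one group and the three hydrogens of the other stand on the next carbon along, two bonds away from N6.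

For both members the reaction energy is taken between the separate, relaxed molecules of the two sides, right-hand side less left-hand side; a difference of 1.0 kcal/mol or less is too close to call; above that, the lower reaction energy is the more negative or less positive one; the structures of reactants and products were optimised once, at B3LYP-D3(BJ)/def2-SVP, and both levels use them; the four reaction energies are electronic energies, computed for the gas phase. At B3LYP-D3(BJ)/def2-SVP, -62.4 kcal/mol is computed as the reaction energy of the trifluoroacetyl member, -66.1 kcal/mol as that of the acetyl member; the acetyl member's reaction energy is the lower of the two, by 3.7 kcal/mol. Taken at ωB97M-V/def2-TZVP, the reaction energy is -59.7 kcal/mol in the trifluoroacetyl member's case and -64.5 kcal/mol in the acetyl member's: the acetyl member is lower in reaction energy by 4.8 kcal/mol. Subtracting the trifluoroacetyl member's reaction energy from the acetyl member's gives the energy of a formal exchange: the acetyl member's reaction forwards, the trifluoroacetyl member's backwards. Between B3LYP-D3(BJ)/def2-SVP and ωB97M-V/def2-TZVP the shifts in reaction energy are +2.7 kcal/mol for the trifluoroacetyl member, +1.6 kcal/mol for the acetyl member; that takes the difference from -3.7 kcal/mol to -4.8 kcal/mol: a change of 1.1 kcal/mol. In this class, where 570 pairs of 377 reactions are counted, this change of level shifts a reaction energy by 1.6 kcal/mol and the difference within a pair by 1.1 kcal/mol, median sizes; in eight pairs out of ten the difference changes by at most 2.0 kcal/mol; 447 pairs can be ranked at B3LYP-D3(BJ)/def2-SVP, and at ωB97M-V/def2-TZVP the ranking is unchanged in 417, reversed in 1 and lost, as too close, in 29; this pair was itself counted. In the case of one more pair from this class, the difference at B3LYP-D3(BJ)/def2-SVP serves as the estimate at ωB97M-V/def2-TZVP, to within 2.0 kcal/mol eight times out of ten; of the 447 ranked pairs the ranking survives in 417; the 1.1 kcal/mol of a difference compares with 1.6 kcal/mol for a reaction energy on its own: larger, though not double; the accuracy of either level is not what these counts test. In this pair the difference changes by 1.1 kcal/mol, within the rule's 2.0 kcal/mol; at B3LYP-D3(BJ)/def2-SVP as at ωB97M-V/def2-TZVP, the lower reaction energy belongs to the acetyl member.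

How often such an estimate holds was counted on some computed cases of the class; for further cases it may hold less often.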